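A: When these two molecules give the five-membered ring, which bonds change, and where on the way does the transition state stand?

B: Let us begin at the reactant end and read the drawing slowly, with the two partners still separate. Here is the step: `C/[N+:3]([CH2-:5])=[CH:4]/[C:9](C)=O.COC(=O)[CH:7]=[CH2:8]>>COC(=O)[C@@H:7]1[CH2:5][N:3](C)[C@H:4]([C:9](C)=O)[CH2:8]1`. As drawn, from left to right, this step is a 1,3-dipolar cycloaddition of an azomethine ylide to an alkene.

Take the left-hand partner. N3 carries the positive charge and a methyl group. It is double-bonded to C4 and single-bonded to C5, a methylene end that carries the negative charge. C4 bears one hydrogen and is joined to C9, the carbonyl carbon of an acetyl group. In the right-hand partner, C7 and C8 are joined by a double bond. C7 bears the ester group, and C8 is a bare methylene end.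

Now read the right-hand side of the arrow. The product is a neutral five-membered ring with one nitrogen in it. Going round it, you meet N3, C5, C7, C8 and C4, and then N3 again. N3 keeps its methyl group, C4 keeps the acetyl group, and C7 keeps the ester group. Two bonds form, C4-C8 and C5-C7, and C8-C7 and N3-C4 each drop to a single bond. The transition state on this path has the exo shape, with methoxycarbonyl as the reference group.

For all the numbers that come, the level is B3LYP-D3(BJ)/def2-SVP in the gas phase, the energies are given in electronic energy and a barrier is counted from the complex of the two partners, unless something else is named. By bond order is meant the Wiberg bond order in the IAO basis.

Look now at the pairs C4 and C8, and C5 and C7, near the reactant end of the path. 2% of the way along the stretch of the path in which the bonds change, the electronic energy at B3LYP-D3(BJ)/def2-SVP in the gas phase lies 2.2 kcal/mol above the complex of the two partners; C4-C8 measures 2.74 Å (bond order 0.09), C5-C7 measures 2.81 Å (0.07). Along the path the bonds change in one stage.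

Where does the transition state lie? The transition state lies at 40% of the stretch of the path in which the bonds change.

How high does that point stand? The calculation gives a 6.7 kcal/mol barrier at B3LYP-D3(BJ)/def2-SVP in the gas phase, in electronic energy, above the complex of the two partners. Beside it stands a 7.7 kcal/mol barrier at ωB97M-V/def2-TZVP//B3LYP-D3(BJ)/def2-SVP in the gas phase, in electronic energy, above the complex of the two partners.

Is this transition state early or late? Early or late is judged here by the bond orders: on average the two forming bonds have come 30% of their way at the transition state (early under 40%, late over 60%), which makes it early; the place on the way, in per cent of the stretch, is a second measure.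

Go on past the transition state and return to the same pairs of atoms, C4 and C8, and C5 and C7. 74% of the way along the stretch of the path in which the bonds change, the electronic energy at B3LYP-D3(BJ)/def2-SVP in the gas phase lies 10.3 kcal/mol below the complex of the two partners; C4-C8 measures 1.88 Å (bond order 0.77), C5-C7 measures 1.92 Å (0.75). At 74% of that stretch the path is not yet at its end: the energy there lies 29.3 kcal/mol above the minimum at the product end of the path. The step as a whole has a -39.6 kcal/mol reaction energy at B3LYP-D3(BJ)/def2-SVP in the gas phase, in electronic energy, between the minima at the two ends of the path.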